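`c1cc([C@@H:1]([O:3][CH:6]=[CH2:2])[CH:9]=[CH2:5])ccn1`

Two bonds define this step: C2-C5 forms between the two terminal methylene carbons, and O3-C1 breaks at the carbon that bears the pyridyl ring. The reactant `c1cc([C@@H:1]([O:3][CH:6]=[CH2:2])[CH:9]=[CH2:5])ccn1` holds a vinyl ether, C2, C6 and O3, and a vinyl group, C9 and C5, both attached at C1. In the product `c1cc(/[CH:1]=[CH:9]\[CH2:5][CH2:2][CH:6]=[O:3])ccn1` the drawn bonds have moved round. C6-O3 rises to a double bond, giving the aldehyde. C1-C9 rises to a double bond next to the pyridine ring. C2-C6 drops to a single bond, and C9-C5 drops to a single bond.

At the saddle point the six reacting atoms C1, O3, C6, C2, C5 and C9 form a ring of six atoms, in a boat shape. The saddle point and the minima on both sides of it were optimised at B3LYP-D3(BJ)/def2-SVP in the gas phase. Three other levels were then applied as single points on those same structures.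

A barrier quoted for such a step always belongs to a level. Two questions are open for this saddle point. By how much does the barrier differ when another level is applied to the same structures? And what values result?

A convention is needed here: energies are given in electronic energy at B3LYP-D3(BJ)/def2-SVP in the gas phase, unless something else is named, and a barrier is counted from the reactant at its lowest located minimum. The shifts come next, taken with the basis set changed, then the functional, then both. For the triple-zeta variant, in electronic energy in the gas phase, the change from B3LYP-D3(BJ)/def2-SVP to B3LYP-D3(BJ)/def2-TZVP//B3LYP-D3(BJ)/def2-SVP lowers the barrier, counted from the reactant at its lowest located minimum, by 1.4 kcal/mol. With the original basis set kept, in electronic energy in the gas phase, the change from B3LYP-D3(BJ)/def2-SVP to PBE0-D3(BJ)/def2-SVP//B3LYP-D3(BJ)/def2-SVP raises the barrier, counted from the reactant at its lowest located minimum, by 3.6 kcal/mol. For the remaining level, in electronic energy in the gas phase, the change from B3LYP-D3(BJ)/def2-SVP to ωB97M-V/def2-TZVP//B3LYP-D3(BJ)/def2-SVP raises the barrier, counted from the reactant at its lowest located minimum, by 7.3 kcal/mol.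

What does this case show, and what does it leave open? It covers one saddle point and four levels, and it offers no ground for choosing among them.

The barriers themselves are set out in the same order of levels: keeping the structures of the saddle point and of the minima on both sides as B3LYP-D3(BJ)/def2-SVP gave them, the barrier in electronic energy above the reactant at its lowest located minimum in the gas phase is 29.6 kcal/mol at B3LYP-D3(BJ)/def2-SVP, 28.2 kcal/mol at B3LYP-D3(BJ)/def2-TZVP, 33.2 kcal/mol at PBE0-D3(BJ)/def2-SVP and 36.9 kcal/mol at ωB97M-V/def2-TZVP.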